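How far apart are this step's barriers from two kinds of calculation, and what do I allow for on a next step of its class?

Begin with the groups on the reacting atoms, as drawn in the reaction `C[C:6](O)=[O:3].C/[CH:1]=[CH:2]/N>>C[C@:6]1(O)[O:3][C@@H:2](N)[C@@H:1]1C`.

The steps of one class all share one pattern of changing bonds between the same elements; in this step a carbon-carbon bond forms, a carbon-oxygen bond forms, a carbon-carbon double bond becomes a single bond and a carbon-oxygen double bond becomes a single bond; the members are steps that start from two molecules, taken from a public data set and computed anew.

The sorting looks at the changing bonds and at which of them share an atom, at nothing beyond in the molecules; the members hold up to 10 non-hydrogen atoms.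

One molecule is acetic acid. Its carbonyl carbon C6 bears a methyl group and a hydroxyl group, and it is double-bonded to the carbonyl oxygen O3. The other molecule is an enamine, drawn trans about its double bond. There, C1 carries a methyl group and one hydrogen, and C2 carries an amino group and one hydrogen.

Now take the bonds one at a time. The new bond C6-C1 forms between the carbonyl carbon and the alkene carbon with the methyl group. The new bond O3-C2 forms between the carbonyl oxygen and the alkene carbon with the amino group. C2-C1 drops to a single bond, and C6-O3 drops to a single bond.

The product is an oxetane, a four-membered ring. C6 is now a ring carbon bearing both the methyl and the hydroxyl group, O3 is the ring oxygen, and C2 and C1 are ring carbons that bear the amino and the methyl group.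

Gas phase, electronic energies, barriers from the separated molecules; the geometries come from B3LYP-D3(BJ)/def2-SVP.

This step's barrier is 46.1 kcal/mol at B3LYP/def2-SVP and 39.6 kcal/mol at B3LYP-D3(BJ)/def2-SVP: it moves by -6.5 kcal/mol.

The class's own record, 193 steps computed alike: a median move of -5.7 kcal/mol, eight of ten from -7.1 kcal/mol to -4.8 kcal/mol: this step lies inside that span.

For a next step of this class computed alike, add the class's median to its barrier at B3LYP/def2-SVP and allow 1.4 kcal/mol either way for the barrier at B3LYP-D3(BJ)/def2-SVP: the sum lay that near in eight of ten or more of the steps counted.

Left as it stands, this step's 46.1 kcal/mol at B3LYP/def2-SVP lies 6.5 kcal/mol from its barrier at B3LYP-D3(BJ)/def2-SVP; once the median is added the distance is 0.8 kcal/mol (the sum: 40.4 kcal/mol): within the allowance.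

This step is one of the 193 steps counted.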